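`COC(=O)[N:1]=[N+:3]=[N-:5].O=C[CH:6]=[CH2:2]>>COC(=O)[N:1]1[N:3]=[N:5][C@@H:6](C=O)[CH2:2]1`

`COC(=O)[N:1]=[N+:3]=[N-:5].C1CC([CH:6]=[CH2:2])C1>>COC(=O)[N:1]1[N:3]=[N:5][C@H:6](C2CCC2)[CH2:2]1`

Read from left to right, both reactions drawn here are of one class: each is a 1,3-dipolar cycloaddition of an azide to an alkene.

The single change between the two structures stands on C6 of the alkene: the formyl member has a formyl group there, the cyclobutyl member a cyclobutyl ring, bound to C6 through one of its ring carbons. The azide is common to both reactions: a chain of three nitrogen atoms, N1, N3 and N5, with a methyl ester group on N1. Each alkene has the double bond C2-C6, in which C2 is a terminal methylene carbon and C6 bears one hydrogen and the varied group. In both reactions two bonds form, N1-C2 and N5-C6, and the two ends of the azide chain close onto the two carbons of the alkene. C2-C6 drops to a single bond, N1-N3 drops to a single bond, and no bond is drawn as breaking. The varied group sits directly on C6, an atom of the new bond N5-C6. Each product is a triazoline: a five-membered ring of N1, N3, N5, C6 and C2, with N3 and N5 doubly bonded. The ester group stays on N1, C2 is a ring methylene, and C6 carries the formyl group in the formyl member's product and the cyclobutyl ring in the cyclobutyl member's product.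

Electronic energy and the gas phase hold for every barrier here; no structure is optimised anew for either level: the geometries are those of B3LYP-D3(BJ)/def2-SVP; the two barriers have one kind of zero: the separated molecules; at 1.0 kcal/mol or less a gap counts as too close to call.

At B3LYP/def2-SVP the calculation gives 17.0 kcal/mol for the formyl member and 19.4 kcal/mol for the cyclobutyl member; the gap is 2.4 kcal/mol, and the lower barrier is the formyl member's.

The formyl member's barrier stands at 11.2 kcal/mol and the cyclobutyl member's at 13.2 kcal/mol at B3LYP-D3(BJ)/def2-SVP: the two lie 2.0 kcal/mol apart, and the formyl member has the lower barrier.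

The barriers move by -5.8 kcal/mol for the formyl member and by -6.2 kcal/mol for the cyclobutyl member between B3LYP/def2-SVP and B3LYP-D3(BJ)/def2-SVP; the gap, the cyclobutyl member's barrier less the formyl member's, goes from +2.4 kcal/mol to +2.0 kcal/mol: a move of 0.4 kcal/mol.

Across 490 counted pairs of 505 reactions in this class, a barrier's move has a median size of 7.5 kcal/mol, a gap's move one of 0.6 kcal/mol, and eight of ten gaps move by no more than 1.3 kcal/mol; among the 267 pairs with a called gap at B3LYP/def2-SVP the order is the same at B3LYP-D3(BJ)/def2-SVP for 218, the other way round for 1 and too close to call for 48; this pair is one of those counted.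

Turning to a further pair of the class, the gap at B3LYP-D3(BJ)/def2-SVP is estimated as the gap at B3LYP/def2-SVP, plus or minus 1.3 kcal/mol in eight cases of ten; against a gap's 0.6 kcal/mol, a barrier's own median move is 7.5 kcal/mol: twice as much or more; these numbers leave aside how near either level comes to the truth.

Here the gap moves by 0.4 kcal/mol and so lies within the 1.3 kcal/mol that eight of ten keep; and the order stands: the lower barrier is the formyl member's at B3LYP/def2-SVP and at B3LYP-D3(BJ)/def2-SVP.

How often such an estimate holds was counted on some computed cases of the class; for further cases it may hold less often.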